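Let us start by looking at what sits where in `C[N:5]=[N+:6]=[N-:7].C[C:3]#[C:4]C1CCC1>>C[n:5]1[n:6][n:7][c:4](C2CCC2)[c:3]1C`. A methyl group stands on N5, at one end of the azide. N6 in the middle carries the formal positive charge, and N7 at the other end carries the formal negative charge. In the alkyne, C3 bears a methyl group and C4 a cyclobutyl group, with a triple bond drawn between them. On the right, N5-C3 and N7-C4 are new bonds, and these two bonds close a ring of five atoms. The two methyl groups end up on neighbouring ring atoms, N5 and C3, while the cyclobutyl group stands on C4, next to N7.

As drawn, from left to right, this step is a 1,3-dipolar cycloaddition of an azide to an alkyne.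

We take the saddle point and the minima on both sides as optimised at B3LYP-D3(BJ)/def2-SVP. At the saddle point the reacting atoms form a ring of five atoms. Every other level is a single point on those geometries. How high is the barrier at the level of the optimisation? And what do the other two levels give for these same structures?

The setting, unless another is named: electronic energy, B3LYP-D3(BJ)/def2-SVP, the gas phase, with a barrier measured from the separated molecules.

For the climb to the saddle point, the calculation finds a barrier of 15.5 kcal/mol at B3LYP-D3(BJ)/def2-SVP in the gas phase, in electronic energy, above the separated molecules. Keeping one functional and changing the basis set, we arrive at a barrier of 19.2 kcal/mol at B3LYP-D3(BJ)/def2-TZVP//B3LYP-D3(BJ)/def2-SVP in the gas phase, in electronic energy, above the separated molecules. With functional and basis set both changed, the same geometries return a barrier of 21.2 kcal/mol at M06-2X/6-311+G(d,p)//B3LYP-D3(BJ)/def2-SVP in the gas phase, in electronic energy, above the separated molecules.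

What about the two ends of the path? For the whole step we start from a -74.3 kcal/mol reaction energy at B3LYP-D3(BJ)/def2-SVP in the gas phase, in electronic energy, between the separate, relaxed molecules of the two sides. Changing the basis set brings us to a -66.0 kcal/mol reaction energy at B3LYP-D3(BJ)/def2-TZVP//B3LYP-D3(BJ)/def2-SVP in the gas phase, in electronic energy, between the separate, relaxed molecules of the two sides. Changing both functional and basis set, we write down a -74.2 kcal/mol reaction energy at M06-2X/6-311+G(d,p)//B3LYP-D3(BJ)/def2-SVP in the gas phase, in electronic energy, between the separate, relaxed molecules of the two sides.

Now we set the barriers beside one another, starting with the change of basis set. Here, from B3LYP-D3(BJ)/def2-SVP to B3LYP-D3(BJ)/def2-TZVP//B3LYP-D3(BJ)/def2-SVP the barrier, counted from the separated molecules, rises by 3.7 kcal/mol; both barriers are in electronic energy in the gas phase. For the change of both functional and basis set, from B3LYP-D3(BJ)/def2-SVP to M06-2X/6-311+G(d,p)//B3LYP-D3(BJ)/def2-SVP the barrier, counted from the separated molecules, rises by 5.7 kcal/mol; both barriers are in electronic energy in the gas phase.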